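`C1COC(/[CH:1]=[CH:4]/[CH2:6][N:8]=[N+:7]=[N-:9])O1`

Student: How does the azide group in this compound move along the chain, and what does the calculation say about the climb?

Tutor: Begin with the bonds: N9-C1 has to be made and N8-C6 has to be broken, in the reaction `C1COC(/[CH:1]=[CH:4]/[CH2:6][N:8]=[N+:7]=[N-:9])O1>>C1COC([C@@H:1]([N:9]=[N+:7]=[N-:8])[CH:4]=[CH2:6])O1`. Take the left side slowly. A five-membered ring with two oxygen atoms stays the same on both sides of the arrow. C1 hangs on the ring carbon that stands between those oxygens, and it shares a double bond with C4. C4 is joined to C6, and C6 holds N8. The azide runs N8, N7, N9, with a formal positive charge on N7 in the middle. So C1, C4, C6, N8, N7 and N9 make one unbranched run of six atoms, with C1 and N9 at its two ends. Those two end atoms meet on the right side. There C4-C1 drops to a single bond, C6-C4 rises to a double bond, and N8 is the free end of the azide. Count the hydrogens too: C1 and C4 carry one each and C6 carries two, on both sides of the arrow. On the right C1 has four different groups, and the structure is drawn with one configuration at that carbon.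

The step drawn here, read from left to right, is a [3,3]-sigmatropic shift of an allylic azide (Winstein rearrangement).

Two conventions come in now, ahead of any number. What follows is electronic energy at B3LYP-D3(BJ)/def2-SVP in the gas phase wherever nothing else is named, with each barrier counted from the minimum at the reactant end of the path. By bond order is meant the Wiberg bond order in the IAO basis, by charge the IAO charge.

Now to the path itself, from the reactant end. Watch N9-C1 and N8-C6 along the path: at 27% of the stretch of the path in which the bonds change the electronic energy at B3LYP-D3(BJ)/def2-SVP in the gas phase is 17.8 kcal/mol above the minimum at the reactant end of the path, with N9-C1 at 2.36 Å (bond order 0.14), N8-C6 at 1.76 Å (0.68).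

Where does the transition state lie? The transition state lies at 51% of the stretch of the path in which the bonds change.

What do N9-C1 and N8-C6 look like there? At 51% of the stretch of the path in which the bonds change the electronic energy at B3LYP-D3(BJ)/def2-SVP in the gas phase is 23.8 kcal/mol above the minimum at the reactant end of the path, with N9-C1 at 2.11 Å (bond order 0.35), N8-C6 at 2.11 Å (0.36).

How high is the climb? It comes out as a barrier in electronic energy above the minimum at the reactant end of the path at B3LYP-D3(BJ)/def2-SVP in the gas phase that comes to 23.8 kcal/mol. Beside it stands a barrier in electronic energy above the minimum at the reactant end of the path at ωB97M-V/def2-TZVP//B3LYP-D3(BJ)/def2-SVP in the gas phase that comes to 26.8 kcal/mol.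

How far have the bond changes come at the transition state? Judged by how far the bond changes have come at the transition state, 50% on average (under 40% early, over 60% late), the transition state is central; the per cent of the stretch says where it lies on the way, which is another measure. The path has a single stage.

Then look again at N9-C1 and N8-C6: at 99% of the stretch of the path in which the bonds change the electronic energy at B3LYP-D3(BJ)/def2-SVP in the gas phase is 7.7 kcal/mol above the minimum at the reactant end of the path, with N9-C1 at 1.54 Å (bond order 0.86), N8-C6 at 2.68 Å (0.04).

The point at 99% of that stretch is not the path's end: its energy stands 8.1 kcal/mol above the minimum at the product end of the path. The calculation finds a reaction energy of -0.4 kcal/mol in electronic energy between the minima at the two ends of the path at B3LYP-D3(BJ)/def2-SVP in the gas phase.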